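`COc1ccc([C:3]2=[CH:5][CH2:4][C:8](=[O:1])[CH2:6]2)cc1>>COc1ccc([C:3]([CH:5]=[CH2:4])=[CH2:6])cc1.[C-:8]#[O+:1]`

`Cl[C:3]1=[CH:5][CH2:4][C:8](=[O:1])[CH2:6]1>>[O+:1]#[C-:8].Cl[C:3]([CH:5]=[CH2:4])=[CH2:6]`

As drawn, from left to right, either reaction is a cheletropic loss of carbon monoxide from a cyclic ketone to a diene.

What stays the same in both reactions is the ring: a five-membered cyclic ketone with one carbon-carbon double bond in it. The carbonyl carbon is C8, carrying O1, and it sits between two methylene carbons, C4 and C6. C4 is joined to C5, a ring carbon with one hydrogen, and C6 is joined to C3; the ring double bond is C5-C3. Two bonds break, C4-C8 and C6-C8, and C8 leaves the ring with O1 as carbon monoxide. The other four ring carbons stay joined as an open chain, C4, C5, C3, C6. C4-C5 rises to a double bond, C3-C6 rises to a double bond, C8-O1 rises to a triple bond, and C5-C3 drops to a single bond. The one group that is changed sits on C3: the 4-methoxyphenyl member has a benzene ring there, with its methoxy group para to C3, and the chloro member has a chlorine atom. C3 is part of the shifting double bonds and stands next to C6, which loses its bond to C8. Each member gives carbon monoxide and a diene that still carries its group on C3, an inner carbon of the chain.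

Every barrier below is an electronic energy in the gas phase; the geometries come from B3LYP-D3(BJ)/def2-SVP for both levels; no lower barrier is named where the two lie within 1.0 kcal/mol; the two barriers have one kind of zero: the reactant at its lowest located minimum.

The barriers at B3LYP-D3(BJ)/def2-SVP are 55.3 kcal/mol for the 4-methoxyphenyl member and 53.4 kcal/mol for the chloro member: the two lie 1.9 kcal/mol apart, and the chloro member has the lower barrier.

At ωB97M-V/def2-TZVP the calculation gives 57.0 kcal/mol for the 4-methoxyphenyl member and 55.8 kcal/mol for the chloro member; the chloro member's is the lower by 1.2 kcal/mol.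

Set against B3LYP-D3(BJ)/def2-SVP, ωB97M-V/def2-TZVP moves the 4-methoxyphenyl member's barrier by +1.7 kcal/mol and the chloro member's by +2.4 kcal/mol; taken as the chloro member's barrier less the 4-methoxyphenyl member's, the gap is -1.9 kcal/mol at B3LYP-D3(BJ)/def2-SVP and -1.2 kcal/mol at ωB97M-V/def2-TZVP, a move of 0.7 kcal/mol.

With 320 pairs of 264 reactions of this class counted, a single barrier moves by a median of 2.5 kcal/mol, the gap of a pair by a median of 0.4 kcal/mol, signs left aside; eight of ten gaps keep within 0.8 kcal/mol; among the 131 pairs with a called gap at B3LYP-D3(BJ)/def2-SVP the order is the same at ωB97M-V/def2-TZVP for 107, the other way round for none and too close to call for 24; this pair is one of those counted.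

Should a further pair of this class come up, the estimate of the gap at ωB97M-V/def2-TZVP is the gap at B3LYP-D3(BJ)/def2-SVP, to within 0.8 kcal/mol in eight cases of ten; against a gap's 0.4 kcal/mol, a barrier's own median move is 2.5 kcal/mol: twice as much or more; what is counted is how the change of level carries through a pair, not the error of either level.

For this pair the gap's move is 0.7 kcal/mol: within the 0.8 kcal/mol of eight in ten; the order of the two holds, with the chloro member the lower at B3LYP-D3(BJ)/def2-SVP as at ωB97M-V/def2-TZVP.

How often such an estimate holds was counted on some computed cases of the class; for further cases it may hold less often.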